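In the reactant `O=[C:4]1[CH2:6]/[C:7](=C/OC(F)(F)F)[O:3]1`, four atoms form a ring: C4, C6, C7 and O3. C4 is a carbonyl carbon: it bears an exocyclic oxygen by a double bond and has O3 and the methylene carbon C6 as ring neighbours. C7, the other ring neighbour of both O3 and C6, bears an exocyclic carbon-carbon double bond, and the outer carbon of that double bond carries one hydrogen and, through its oxygen, a trifluoromethoxy group. The reaction as drawn is `O=[C:4]1[CH2:6]/[C:7](=C/OC(F)(F)F)[O:3]1>>O=[C:4]=[O:3].FC(F)(F)OC=[C:7]=[CH2:6]`. The step drawn here, read from left to right, is a loss of carbon dioxide from a 4-alkylidene beta-lactone to an allene. Two ring bonds break in this step: C6-C4 breaks between the methylene carbon and the carbonyl carbon, and O3-C7 breaks between the ring oxygen and the alkylidene carbon. Two molecules stand in place of the ring. In the carbon dioxide, C4-O3 rises to a double bond, so C4 now bears two doubly bonded oxygens. In the allene, C6-C7 rises to a double bond, so C7 bears two double bonds, one to the methylene end C6 and one to the carbon with the trifluoromethoxy group. In this class one molecule passes through the saddle point; its barriers here are measured from the reactant at its lowest located minimum, at B3LYP-D3(BJ)/def2-SVP, on that level's own geometries and harmonic frequencies, the gas ideal at 1 atm, 298.15 K. To reach a free energy of activation the electronic barrier is corrected for zero-point energy, for thermal enthalpy and, through minus the temperature times its change, for entropy. In free energy the barrier of this step reads 50.7 kcal/mol, in electronic energy 54.5 kcal/mol: they differ by the correction, -3.8 kcal/mol. One molecule keeps its translation and nearly all its rotation: the entropy term alone comes to -1.0 kcal/mol. The class is counted over 60 steps: their median correction is -3.9 kcal/mol, and four in five of them fall between -4.5 kcal/mol and -3.1 kcal/mol; the step told here lies inside that range. Taking 3.9 kcal/mol off the electronic barrier of each of these steps gave the one in free energy to within 0.8 kcal/mol in at least four cases in five: the margin to keep. Here: 50.6 kcal/mol with the median correction, 50.7 kcal/mol by the calculation: 0.1 kcal/mol apart, inside the margin.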